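`CO[C@@H:5]([O:4][CH:1]=[CH2:9])[CH:2]=[CH2:6]`

Six atoms make up the ring in which the bonds change: C9, C1, O4, C5, C2 and C6, taken in sequence along an open chain whose two ends are C9 and C6. At the transition state this ring has the shape of a boat. The reactant is `C=CO[C@@H](C=C)OC`, written with its reacting atoms labelled as `CO[C@@H:5]([O:4][CH:1]=[CH2:9])[CH:2]=[CH2:6]`. Its central carbon is C5, which carries four different substituents: a hydrogen, a methoxy group, O4 and C2. The drawn structure fixes one configuration at this carbon. On one side of C5, O4 links it to C1, which bears one hydrogen and is doubly bonded to the methylene end C9. On the other side stands C2, which bears one hydrogen and is doubly bonded to the methylene end C6. The reactant has two carbon-carbon double bonds, with O4 and C5 between them. Apart from hydrogens, the methoxy group is the one substituent on the six ring atoms, and it stands on C5.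

The whole change is `CO[C@@H:5]([O:4][CH:1]=[CH2:9])[CH:2]=[CH2:6]>>CO/[CH:5]=[CH:2]/[CH2:6][CH2:9][CH:1]=[O:4]`. In this single step, C9-C6 forms and O4-C5 breaks. C1-O4 rises to a double bond and C5-C2 rises to a double bond, while C9-C1 drops to a single bond and C2-C6 drops to a single bond.

The product is `CO/C=C/CCC=O`, labelled `CO/[CH:5]=[CH:2]/[CH2:6][CH2:9][CH:1]=[O:4]`, an open chain of five carbons in the sequence C1, C9, C6, C2, C5. O4 is now the aldehyde oxygen on C1, which keeps its one hydrogen at that end of the chain. C9 and C6 are two neighbouring methylene groups in the middle of the chain. The methoxy group remains on C5 at the other end, and C5, now doubly bonded, has ceased to be a stereocentre. This double bond is drawn with the methoxy group and C6 on opposite sides.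

A card of this reaction's class is counted over 42 reactions that we have computed ourselves, each with a path that joins its two ends; each is, as drawn, a Claisen-type [3,3]-sigmatropic rearrangement of an allyl vinyl or allyl aryl ether, sulfide or amine; all of them are computed here along the path that passes through a boat-shaped saddle point and forms the new stereogenic double bond in the (E) form, and start from a 4-substituted allyl vinyl ether. At ωB97M-V/def2-TZVP//B3LYP-D3(BJ)/def2-SVP in the gas phase, all energies are electronic; a barrier counts from the minimum at the reactant end of the path. From 32.3 kcal/mol to 36.5 kcal/mol run the middle eight tenths of the card's barriers; the median of all is 34.6 kcal/mol. How far such an estimate carries, the members show: left out in turn and given the median of the others, they are missed by 1.3 kcal/mol on the mean; for 76% of them the estimate lies within two kcal/mol. Left out in its turn, this reaction is given 34.6 kcal/mol. Computed for this reaction itself, the barrier is 32.5 kcal/mol. That lies inside the span of the card's middle eight tenths. The estimate is 2.1 kcal/mol too high; this miss is larger than the card's mean error, 1.3 kcal/mol. At the saddle point, for C9-C6 the card's middle eight tenths run from 2.45 Å to 2.62 Å, the card's estimate is 2.55 Å, the calculated length 2.56 Å; for O4-C5 the card's middle eight tenths run from 2.00 Å to 2.08 Å, the card's estimate is 2.02 Å, the calculated length 2.08 Å. The saddle point is central, judged by how far the bond changes have come.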